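The step as drawn is `C[N+:6](C)(C)[N-:3][C:9](=[O:1])[CH2:4]c1ccoc1>>C[N:6](C)C.c1cc([CH2:4][N:3]=[C:9]=[O:1])co1`. Start with what sits where. N6 carries three methyl groups and a formal positive charge, and it is bonded to N3, which carries a formal negative charge. N3 is bonded in turn to the acyl carbon C9, whose carbonyl oxygen is O1. C9 also holds the methylene carbon C4, and C4 bears a five-membered ring with one oxygen in it. Reading the two sides against each other: C4-N3 forms, C4-C9 breaks, N3-N6 breaks, and C9-N3 rises to a double bond.

The step drawn here, read from left to right, is a Curtius-type rearrangement of an N-acyl aminimide, the carbon group passing from the acyl carbon to nitrogen as the tertiary amine leaves.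

What does any barrier for this step rest on? The saddle point and the minima on both sides were optimised at B3LYP-D3(BJ)/def2-SVP, and every other level here is a single point on those geometries. Two things have to be known. What does each of the other levels do to the barrier at this one saddle point? And how high is the barrier at each of them?

Here the level is B3LYP-D3(BJ)/def2-SVP in the gas phase, energies are told in electronic energy and a barrier is measured from the reactant at its lowest located minimum, save where something else is named.

Take the dispersion term first. At B3LYP-D3(BJ)/def2-SVP, in electronic energy, the D3(BJ) dispersion term raises the barrier, counted from the reactant at its lowest located minimum, by 1.2 kcal/mol. What of M06-2X/6-311+G(d,p), taken as a single point? Set against B3LYP-D3(BJ)/def2-SVP, M06-2X/6-311+G(d,p)//B3LYP-D3(BJ)/def2-SVP raises the barrier, counted from the reactant at its lowest located minimum, by 6.3 kcal/mol; both barriers are in electronic energy in the gas phase. The same question goes to ωB97X-D/6-311+G(d,p). Set against B3LYP-D3(BJ)/def2-SVP, ωB97X-D/6-311+G(d,p)//B3LYP-D3(BJ)/def2-SVP raises the barrier, counted from the reactant at its lowest located minimum, by 5.0 kcal/mol; both barriers are in electronic energy in the gas phase.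

Only now the barriers themselves. The reference for all of these shifts is a barrier of 30.7 kcal/mol in electronic energy above the reactant at its lowest located minimum at B3LYP-D3(BJ)/def2-SVP in the gas phase. Next in the same order stands a barrier of 29.5 kcal/mol in electronic energy above the reactant at its lowest located minimum at B3LYP/def2-SVP//B3LYP-D3(BJ)/def2-SVP in the gas phase. Then comes a barrier of 37.0 kcal/mol in electronic energy above the reactant at its lowest located minimum at M06-2X/6-311+G(d,p)//B3LYP-D3(BJ)/def2-SVP in the gas phase. The last of the four is a barrier of 35.7 kcal/mol in electronic energy above the reactant at its lowest located minimum at ωB97X-D/6-311+G(d,p)//B3LYP-D3(BJ)/def2-SVP in the gas phase.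

One more thing has to be known: how do the two ends of the step lie relative to each other, at the same four levels? The calculation gives, to begin with, a reaction energy of -16.1 kcal/mol in electronic energy between the separate, relaxed molecules of the two sides at B3LYP-D3(BJ)/def2-SVP in the gas phase. Next stands a reaction energy of -23.3 kcal/mol in electronic energy between the separate, relaxed molecules of the two sides at B3LYP/def2-SVP//B3LYP-D3(BJ)/def2-SVP in the gas phase. Then comes a reaction energy of -12.6 kcal/mol in electronic energy between the separate, relaxed molecules of the two sides at M06-2X/6-311+G(d,p)//B3LYP-D3(BJ)/def2-SVP in the gas phase. The last of the four is a reaction energy of -15.1 kcal/mol in electronic energy between the separate, relaxed molecules of the two sides at ωB97X-D/6-311+G(d,p)//B3LYP-D3(BJ)/def2-SVP in the gas phase.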